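`O=c1o[cH:4][cH:7][cH:3][cH:1]1.C1CC1[CH:8]=[CH2:9]`

What happens to this cycloaddition when the group on C8 is a methoxymethyl group in place of a cyclopropyl group?

Begin with the drawing. The cyclopropyl member runs as `O=c1o[cH:4][cH:7][cH:3][cH:1]1.C1CC1[CH:8]=[CH2:9]>>O=C1O[C@@H:4]2[CH:7]=[CH:3][C@H:1]1[C@@H:8](C1CC1)[CH2:9]2`. The methoxymethyl member takes `[CH2:9]=[CH:8]COC` as its alkene and shares its pyranone, `O=c1[cH:1][cH:3][cH:7][cH:4]o1`, with the cyclopropyl member. Two bonds form, C1-C8 and C4-C9. On the pyranone, C1 stands next to the carbonyl carbon and C4 next to the ring oxygen. On the alkene, C9 is the methylene end and C8 carries the varied group, so the change sits directly on an atom that gains a bond. In the cyclopropyl member a ring carbon is attached to C8, while in the methoxymethyl member a saturated carbon stands between C8 and the oxygen. In the product C3-C7 rises to a double bond, while C1-C3, C7-C4 and C8-C9 each drop to a single bond.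

From these structures the forecaster reasoned that the pyranone diene would be electron-poor and would pair best with an alkene of raised occupied pi level. It reasoned that the bent bonds of a cyclopropyl ring on C8 would overlap with the alkene pi system and raise that level. The forecaster thought that the methoxymethyl oxygen could not conjugate with the double bond, and that it would exert a mild inductive pull. The forecaster expected the cyclopropyl member to have the lower barrier, and it guessed a definite size for the gap.

Energies are given in electronic energy at ωB97M-V/def2-TZVP//B3LYP-D3(BJ)/def2-SVP in the gas phase and a barrier is counted from the separated molecules, unless something else is named. Direction comes first: the blind forecast that the cyclopropyl member would have the lower barrier does not hold: the barrier in electronic energy above the separated molecules at ωB97M-V/def2-TZVP//B3LYP-D3(BJ)/def2-SVP in the gas phase for the methoxymethyl member, 19.3 kcal/mol, is lower than that for the cyclopropyl member, 20.4 kcal/mol. The blind forecast of 1.5 kcal/mol for the gap by which the cyclopropyl member would lie below the other, both barriers taken in electronic energy above the separated molecules at ωB97M-V/def2-TZVP//B3LYP-D3(BJ)/def2-SVP in the gas phase, came out 2.6 kcal/mol too large. Read from the cyclopropyl member to the methoxymethyl member, the barrier in electronic energy above the separated molecules at ωB97M-V/def2-TZVP//B3LYP-D3(BJ)/def2-SVP in the gas phase of the methoxymethyl member lies 1.1 kcal/mol below that of the cyclopropyl member.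

Now look at the transition states. The varied group sits on C8. The bond to ask about next is C1-C8, and C1-C8 at the transition state of the methoxymethyl member, 2.31 Å, is shorter than that bond at the transition state of the cyclopropyl member, 2.36 Å. At the methylene end of the alkene, C4-C9 at the transition state of the cyclopropyl member, 2.08 Å, is shorter than that bond at the transition state of the methoxymethyl member, 2.12 Å.

How far have the forming bonds come? Here the bond orders are of Wiberg's kind, in the IAO basis, at B3LYP-D3(BJ)/def2-SVP. The mean share of their change in bond order that the two forming bonds have made at the transition state of the cyclopropyl member, 40%, and that at the transition state of the methoxymethyl member, 39%, are about the same, and the transition state is early in both members. How evenly do the two bonds change? The synchronicity at the transition state of the methoxymethyl member, 0.89, is larger than that at the transition state of the cyclopropyl member, 0.83.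

Where the step ends, the reaction energy in electronic energy between the separate, relaxed molecules of the two sides at ωB97M-V/def2-TZVP//B3LYP-D3(BJ)/def2-SVP in the gas phase for the cyclopropyl member, -30.7 kcal/mol, and that for the methoxymethyl member, -31.6 kcal/mol, are about the same. For a second look at the two members, the barrier in electronic energy above the separated molecules at B3LYP-D3(BJ)/def2-SVP in the gas phase for the methoxymethyl member, 15.0 kcal/mol, is lower than that for the cyclopropyl member, 16.4 kcal/mol.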